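To the forecaster, the first thing to stand out in `[H]/N=[C:5]1\[N:7]2/[C:3](=C(\C)N)[CH:2]12` was the fused skeleton. Four atoms do the work. C5, N7 and C2 make one three-membered ring, N7, C3 and C2 make a second, and the two rings share the bond between C2 and N7. C5 carries an exocyclic imine nitrogen, and C3 carries an exocyclic double bond to the carbon that bears the methyl and amino groups. In the step under discussion C2-C5 breaks and N7-C3 breaks, which opens both rings and leaves the open chain `CC(N)=[C:3]=[CH:2][N:7]=[C:5]=N`, where C3 stands in the middle of a cumulated carbon unit and C5 in the middle of a cumulated nitrogen-carbon-nitrogen unit.

The forecaster reasoned that two small rings with trigonal carbons in them should be eager to open. It reasoned that the bonds given up would be weak single bonds and that the new pi bonds would be ordinary ones. The forecaster thought that the lone pairs of the amino group and of the imine nitrogen would support the cumulated systems as they developed. From these arguments the forecaster expected an easy climb. It expected a transition state early on the coordinate, with both breaking bonds only partly stretched. Of the two, C2-C5 was expected to be the more stretched, since the forecaster judged a carbon-carbon bond to be the longer one from the start and pictured C5 as departing readily into its new cumulated unit.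

The geometry comes before the energy. At the outset the calculation gives C2-C5 measuring 1.45 Å at the reactant end of the path and N7-C3 measuring 1.44 Å. At the saddle point, where the four reacting atoms form a ring, the calculation gives C2-C5 measuring 1.52 Å at the transition state. On this distance, the forecast of 1.95 Å for C2-C5 was 0.43 Å too long. For the other breaking bond the calculation gives N7-C3 measuring 2.14 Å. On this distance, the forecast of 1.90 Å for N7-C3 was 0.24 Å too short.

The lengths can be set beside a count of the electrons in each bond; the charges are IAO charges and the bond orders are of Wiberg's kind, in the IAO basis, at B3LYP-D3(BJ)/def2-SVP. The calculation then gives a bond order of 0.80 for C2-C5 at the transition state and a bond order of 0.39 for N7-C3. The two bonds that are kept and strengthened also have their values, a bond order of 1.40 for C2-C3 and a bond order of 1.35 for N7-C5. Expressed as progress, C2-C5 has covered 20% of the way to its product bond order, whereas N7-C3 has covered 62% of the way to its product bond order. As for the sequence, along the path N7-C3 changes before C2-C5, and along the path the bonds change in one stage. The charges on the nitrogen that is released from C3 are N7 with a charge of -0.28 e at the reactant end of the path and N7 with a charge of -0.35 e at the transition state. What remains of the geometric question is where the saddle point lies between the two ends. By the calculation, on average the two breaking bonds stand at 41% of their change in bond order. On the position, the blind forecast that the transition state would be early does not hold: the transition state is central.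

The energies remain, and their convention has to be fixed: what follows is electronic energy at M06-2X/def2-TZVP on geometries from B3LYP-D3(BJ)/def2-SVP in the gas phase wherever nothing else is named, with each barrier counted from the minimum at the reactant end of the path. For the whole step the calculation gives a -32.7 kcal/mol reaction energy in electronic energy between the minima at the two ends of the path at M06-2X/def2-TZVP//B3LYP-D3(BJ)/def2-SVP in the gas phase. For the climb to the saddle point the calculation gives a barrier of 30.5 kcal/mol in electronic energy above the minimum at the reactant end of the path at M06-2X/def2-TZVP//B3LYP-D3(BJ)/def2-SVP in the gas phase. On that height, the blind forecast of 18.0 kcal/mol for the barrier in electronic energy above the minimum at the reactant end of the path at M06-2X/def2-TZVP//B3LYP-D3(BJ)/def2-SVP in the gas phase was 12.5 kcal/mol too low.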